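The dimethoxymethyl member: `COC(OC)[C:3](=[C:7]=[O:5])[C:8](C)=[O:9].[CH2:6]=[O:1]>>COC(OC)[C:3]1=[C:8](C)[O:9][CH2:6][O:1][C:7]1=[O:5]`

The 3-pyridyl member: `C[C:8](=[O:9])[C:3](c1cccnc1)=[C:7]=[O:5].[CH2:6]=[O:1]>>C[C:8]1=[C:3](c2cccnc2)[C:7](=[O:5])[O:1][CH2:6][O:9]1`

Taken from left to right as drawn, the one reaction is a [4+2] cycloaddition of an alpha-oxoketene with a carbonyl compound to a 1,3-dioxin-4-one and so is the other.

One thing differs between the two drawings: the group on C3, dimethoxymethyl in the dimethoxymethyl member and 3-pyridyl in the 3-pyridyl member. Left-hand side of each: the ketene, with C3 double-bonded to C7 and C7 double-bonded to O5, carrying on C3 an acetyl group whose carbonyl is C8 and O9; beside it formaldehyde, C6 and O1. Right-hand side of each: one molecule with a six-membered ring running C3, C8, O9, C6, O1, C7, with O5 outside the ring on C7. Two bonds form in both reactions, O9-C6 and C7-O1, so the ring closes. C8-C3 rises to a double bond. O9-C8, C3-C7 and C6-O1 each drop to a single bond. No connection between atoms is gone on the right-hand side. The changed group stands directly on C3, an atom whose bonds change, on both sides: on the left on the carbon joined to C7 and C8, on the right on the ring carbon between them. It is attached through the carbon bearing the two methoxy groups in the dimethoxymethyl member and through a pyridine ring carbon in the 3-pyridyl member.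

Reaction energies are ranked with their signs, the more negative being the lower, and not ranked at 1.0 kcal/mol or less apart; right-hand side less left-hand side, taken between the separate, relaxed molecules of the two sides: that is either member's reaction energy; the level B3LYP-D3(BJ)/def2-SVP and electronic energy are common to the four reaction energies; structures are not part of the comparison: reactants and products are the gas-phase ones in both media. The reaction energies in the gas phase are -36.7 kcal/mol (the dimethoxymethyl member) and -38.4 kcal/mol (the 3-pyridyl member); the 3-pyridyl member's reaction energy is the lower of the two, by 1.7 kcal/mol. Taken in a conductor-like polarizable continuum model of toluene, the reaction energy is -35.9 kcal/mol in the dimethoxymethyl member's case and -37.8 kcal/mol in the 3-pyridyl member's, so that the 3-pyridyl member lies 1.9 kcal/mol lower. The 3-pyridyl member's reaction energy less the dimethoxymethyl member's equals the energy of an exchange on paper, in which the 3-pyridyl member's reaction runs forwards and the dimethoxymethyl member's backwards. The dimethoxymethyl member's reaction energy shifts by +0.8 kcal/mol between the gas phase and the conductor-like model of toluene; the 3-pyridyl member's shifts by +0.6 kcal/mol: the difference goes from -1.7 kcal/mol to -1.9 kcal/mol, a change of 0.2 kcal/mol. For this class the count runs over 824 pairs, which draw on 468 reactions: a reaction energy shifts by 0.9 kcal/mol in the median, a difference by 0.3 kcal/mol (sizes only); eight in ten differences change by 0.6 kcal/mol at most; for the 551 pairs that can be ranked in the gas phase, the ranking in the conductor-like model of toluene is the same in 524, reversed in none and too close to call in 27; this pair was itself counted. Given a further pair from this class, take the difference as it stands in the gas phase and use that value in the conductor-like model of toluene: eight pairs out of ten stay within 0.6 kcal/mol; of the 551 ranked pairs the ranking survives in 524; one reaction energy alone shifts by 0.9 kcal/mol in the median, at least double the 0.3 kcal/mol of a difference; the 0.6 kcal/mol reflects how the differences scatter, not how accurate the continuum model is. In this pair the difference changes by 0.2 kcal/mol, within the rule's 0.6 kcal/mol; and the 3-pyridyl member keeps the lower reaction energy from the gas phase to the conductor-like model of toluene.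

How often such an estimate holds was counted on some computed cases of the class; for further cases it may hold less often.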